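`N[c:1]1[cH:6]o[cH:9][cH:8]1`

Furan ring with an amino group on C1, right next door to C6, which is one of the two carbons flanking the ring oxygen; the step as drawn is `N[c:1]1[cH:6]o[cH:9][cH:8]1>>N[C:1]1=[CH:8][C@@H:9]2O[C@@H:6]21`. A carbon-carbon bond forms, an aromatic carbon-carbon bond becomes a double bond, two aromatic carbon-carbon bonds become single bonds and two aromatic carbon-oxygen bonds become single bonds: this pattern the step shares with the other members of its class, steps that start from one molecule, all from a public data set, all recomputed alike. Membership goes by the changing bonds and by which of them share an atom, not by what else the molecule bears; the largest member has 10 non-hydrogen atoms.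

Going round the reactant, an aminofuran: C1, C6, the oxygen, C9, C8, and back to C1. Note to self, the amino group is the one substituent on the ring. C1 carries it and has no hydrogen, while C6, C8 and C9 carry one hydrogen each. C6 and C9 both sit on the oxygen, and C8 lies between C1 and C9. There is one molecule and no partner, and the two atoms that join are C6 and C9, so C6-C9 forms straight across the ring. C1-C6 drops to a single bond, C9-C8 drops to a single bond, and C1-C8 rises to a double bond.

What is new in the product: a three-membered ring of C6, C9 and the oxygen, fused along C6-C9 to a four-membered carbon ring of C1, C8, C9 and C6. C6 and C9 are now saturated stereocentres, each with its hydrogen, and the amino group stands on the double bond at C1.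

Gas phase, electronic energies, barriers from the minimum at the reactant end of the path; the geometries come from B3LYP-D3(BJ)/def2-SVP. From B3LYP-D3(BJ)/def2-SVP to ωB97M-V/def2-TZVP this step's barrier goes from 95.7 kcal/mol to 93.8 kcal/mol: by -1.9 kcal/mol. The 61 steps of its class computed alike show -2.3 kcal/mol in the median for that change, eight of ten between -3.2 kcal/mol and -1.2 kcal/mol: this step lies inside that span. The barrier at ωB97M-V/def2-TZVP of a next step computed alike is estimated by its barrier at B3LYP-D3(BJ)/def2-SVP with the class's median added, give or take 1.1 kcal/mol: eight of ten or more of the counted steps lay inside. This step's own barriers, 95.7 kcal/mol at B3LYP-D3(BJ)/def2-SVP and 93.8 kcal/mol at ωB97M-V/def2-TZVP, differ by 1.9 kcal/mol; once the median is added the distance is 0.4 kcal/mol (the sum: 93.4 kcal/mol): within the allowance. The 61 steps counted include this step.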